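Start at the reactant end of the path, with the bicycle `COC(=O)[C:8]1=[C:2](c2ccncc2)[C@H:3]2O[C@@H:1]1[CH:7]=[CH:9]2`. Read it like any structure on a colleague's notebook page. C8 and C2 share a double bond. C8 carries the methyl ester, and C2 carries a pyridine ring, attached through the ring carbon opposite the nitrogen. C2 is bonded to C3 and C8 is bonded to C1. C1 and C3 are the two bridgeheads: each bears one hydrogen, and one oxygen atom links them. From C3 the other carbon bridge runs through C9 and C7 back to C1, and C9 and C7 share the second double bond of the molecule. So the carbons C1, C8, C2, C3, C9 and C7 make a six-membered ring, and the oxygen spans it.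

The whole step is `COC(=O)[C:8]1=[C:2](c2ccncc2)[C@H:3]2O[C@@H:1]1[CH:7]=[CH:9]2>>COC(=O)[C:8]#[C:2]c1ccncc1.o1[cH:3][cH:9][cH:7][cH:1]1`. As drawn, from left to right, this step is a retro-Diels-Alder loss of an alkyne from a 7-oxanorbornadiene to a furan.

Lay the two sides next to each other and the bookkeeping is short. Two bonds break, C3-C2 and C1-C8. That takes C8 and C2 away as the alkyne `COC(=O)[C:8]#[C:2]c1ccncc1`, with the ester on one end and the pyridine ring on the other. C8-C2 is double on the left of the arrow and triple on the right. The oxygen keeps C1, C7, C9 and C3, and these five atoms make the furan `[cH:7]1[cH:9][cH:3]o[cH:1]1`. In that ring C9-C7 drops to a single bond, while C3-C9 and C7-C1 gain double-bond character.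

Reading the drawing ends there; the rest comes from the calculation. What follows is electronic energy at B3LYP-D3(BJ)/def2-SVP in the gas phase wherever nothing else is named, with each barrier counted from the minimum at the reactant end of the path. By bond order is meant the Wiberg bond order in the IAO basis.

How long are C3-C2 and C1-C8 partway up the climb? At 25% of the stretch of the path in which the bonds change the electronic energy at B3LYP-D3(BJ)/def2-SVP in the gas phase is 27.7 kcal/mol above the minimum at the reactant end of the path, with C3-C2 at 2.06 Å (bond order 0.62), C1-C8 at 1.83 Å (0.72).

Where does the transition state lie? The transition state comes at 45% of the stretch of the path in which the bonds change. Judged by how far the bond changes have come, the transition state is late.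

How high is that climb? The calculation finds a barrier of 35.6 kcal/mol in electronic energy above the minimum at the reactant end of the path at B3LYP-D3(BJ)/def2-SVP in the gas phase. A second calculation on the same geometry gives a barrier of 41.6 kcal/mol in electronic energy above the minimum at the reactant end of the path at ωB97M-V/def2-TZVP//B3LYP-D3(BJ)/def2-SVP in the gas phase. The path runs in one stage.

What is left of C3-C2 and C1-C8 on the other side of the transition state? At 97% of the stretch of the path in which the bonds change the electronic energy at B3LYP-D3(BJ)/def2-SVP in the gas phase is 26.3 kcal/mol above the minimum at the reactant end of the path, with C3-C2 at 2.81 Å (bond order 0.05), C1-C8 at 2.68 Å (0.06). The point at 97% of that stretch is not the path's end: its energy stands 14.0 kcal/mol above the minimum at the product end of the path. The step has a reaction energy in electronic energy between the minima at the two ends of the path at B3LYP-D3(BJ)/def2-SVP in the gas phase that comes to 12.3 kcal/mol.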